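In `C[N:1]1[C:6](=[O:2])[C:3](=O)[C:9](Cl)=[C:7]1c1ccncc1>>C/[N:1]=[C:7](\c1ccncc1)[C:9](Cl)=[C:3]=O.[C-:6]#[O+:2]`, two bonds have to break, N1-C6 and C6-C3, and the drawing makes no new one. C6 leaves the molecule with O2 still attached. The ring that carries the two carbonyl groups has five members, and it is gone from the product. What remains has to reorganise its bonds: N1-C7 rises to a double bond, C3-C9 rises to a double bond, and C9-C7 drops to a single bond, while in the departing fragment C6-O2 rises to a triple bond. The methyl group stays on N1, the chlorine on C9 and the pyridine ring on C7.

The step drawn here, read from left to right, is a loss of carbon monoxide from a pyrrole-2,3-dione to an imidoylketene.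

Four questions need answers before any number earns trust. How high does the saddle point lie? From which zero is that height taken? How far does it move when the same geometries are given other levels of theory? And where does the step end?

A height needs its terms, and here the level is ωB97M-V/def2-TZVP//B3LYP-D3(BJ)/def2-SVP in the gas phase and the energies are given in electronic energy, unless something else is named; a barrier is counted from the reactant at its lowest located minimum. For the departure of C6 and O2, the calculation finds a 46.9 kcal/mol barrier in electronic energy above the reactant at its lowest located minimum at ωB97M-V/def2-TZVP//B3LYP-D3(BJ)/def2-SVP in the gas phase.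

A height is a height above something, so the zero deserves a second look. The path from this saddle point also ends in a minimum on the reactant side, and that minimum is a starting point of its own. Counted from it, the saddle point carries a 46.9 kcal/mol barrier in electronic energy above the minimum at the reactant end of the path at ωB97M-V/def2-TZVP//B3LYP-D3(BJ)/def2-SVP in the gas phase.

Now the level. What becomes of the height when the geometries stay and the energy is evaluated anew?

On the geometries optimised at B3LYP-D3(BJ)/def2-SVP, the saddle point's and those of the minima on both sides, the barrier in electronic energy above the reactant at its lowest located minimum in the gas phase comes to 49.9 kcal/mol at B3LYP-D3(BJ)/def2-SVP, 47.7 kcal/mol at M06-2X/def2-TZVP, 55.8 kcal/mol at ωB97X-D/def2-SVP, 50.6 kcal/mol at ωB97X-D/def2-TZVP and 46.9 kcal/mol at ωB97M-V/def2-TZVP.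

Each shift can be read against the level that produced the geometries, one comparison at a time. For the first comparison, in electronic energy in the gas phase, the change from B3LYP-D3(BJ)/def2-SVP to M06-2X/def2-TZVP//B3LYP-D3(BJ)/def2-SVP lowers the barrier, counted from the reactant at its lowest located minimum, by 2.2 kcal/mol. For the second, in electronic energy in the gas phase, the change from B3LYP-D3(BJ)/def2-SVP to ωB97X-D/def2-SVP//B3LYP-D3(BJ)/def2-SVP raises the barrier, counted from the reactant at its lowest located minimum, by 5.9 kcal/mol. For the third, in electronic energy in the gas phase, the change from B3LYP-D3(BJ)/def2-SVP to ωB97X-D/def2-TZVP//B3LYP-D3(BJ)/def2-SVP moves the barrier, counted from the reactant at its lowest located minimum, by 0.7 kcal/mol, which counts as about the same.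

That leaves the end of the path: what separates the minima on its two sides?

The calculation gives a reaction energy of 33.3 kcal/mol in electronic energy between the minima at the two ends of the path at ωB97M-V/def2-TZVP//B3LYP-D3(BJ)/def2-SVP in the gas phase. The step also has a reaction energy of 42.1 kcal/mol in electronic energy between the minima at the two ends of the path at B3LYP-D3(BJ)/def2-SVP in the gas phase.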